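A: The bonds to make and break: in `COC(=O)[C:6](=[CH2:9])[CH2:3][O:5][C:1](SC)=[S:4]>>COC(=O)[C:6]([CH2:9][S:4][C:1](SC)=[O:5])=[CH2:3]`, S4-C9 forms and O5-C3 breaks.

B: Those two bonds sit at opposite ends of a chain of atoms. What happens to the bonds between them?

A: Read the drawing. C6-C9 drops to a single bond and C3-C6 rises to a double bond. On the other side, S4-C1 drops to a single bond and C1-O5 rises to a double bond. The ester group stays on C6 and the methylsulfanyl group stays on C1.

B: So C1 ends up doubly bonded to oxygen in place of sulfur. What class of step is that?

A: The step drawn here, read from left to right, is a concerted [3,3] rearrangement of an O-allylic thiono compound to the S-allylic thiolo compound.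

B: Which atoms take part in it?

A: S4, C1, O5, C3, C6 and C9 make the ring at the saddle point, six atoms, and in the calculation that ring is a boat.

B: Then the open questions. How high is the barrier, from where is it counted, how far does it move with the level of theory, and does a continuum solvent shift it?

A: The zero and the kind of energy need naming before any number. Barriers are counted from the reactant at its lowest located minimum; unless something else is named they are given in electronic energy, in the gas phase, at ωB97M-V/def2-TZVP//B3LYP-D3(BJ)/def2-SVP.

B: With that settled, how high is it?

A: The step has a barrier of 25.6 kcal/mol in electronic energy above the reactant at its lowest located minimum at ωB97M-V/def2-TZVP//B3LYP-D3(BJ)/def2-SVP in the gas phase.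

B: That is one level. What do the others give on the same structures?

A: With the saddle point and the minima on both sides kept as optimised at B3LYP-D3(BJ)/def2-SVP, the barrier in electronic energy above the reactant at its lowest located minimum in the gas phase comes to 20.3 kcal/mol at B3LYP-D3(BJ)/def2-SVP, 22.5 kcal/mol at PBE0-D3(BJ)/def2-SVP, 24.9 kcal/mol at ωB97X-D/6-311+G(d,p), 26.1 kcal/mol at ωB97X-D/def2-TZVP and 25.6 kcal/mol at ωB97M-V/def2-TZVP.

B: And each one against the level that made the geometries?

A: Going through them in turn, in electronic energy in the gas phase, the change from B3LYP-D3(BJ)/def2-SVP to PBE0-D3(BJ)/def2-SVP//B3LYP-D3(BJ)/def2-SVP raises the barrier, counted from the reactant at its lowest located minimum, by 2.2 kcal/mol. Next, in electronic energy in the gas phase, the change from B3LYP-D3(BJ)/def2-SVP to ωB97X-D/6-311+G(d,p)//B3LYP-D3(BJ)/def2-SVP raises the barrier, counted from the reactant at its lowest located minimum, by 4.6 kcal/mol. Then, in electronic energy in the gas phase, the change from B3LYP-D3(BJ)/def2-SVP to ωB97X-D/def2-TZVP//B3LYP-D3(BJ)/def2-SVP raises the barrier, counted from the reactant at its lowest located minimum, by 5.8 kcal/mol.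

B: Now the surroundings. What do the continuum models do to the barrier?

A: Take the polar solvent of the pair. Going from the gas phase to a conductor-like polarizable continuum model of acetonitrile at B3LYP-D3(BJ)/def2-SVP, in electronic energy, moves the barrier, counted from the reactant at its lowest located minimum, by 0.2 kcal/mol, which counts as about the same. With the other model, going from the gas phase to the SMD (solvation model based on density) continuum model of acetonitrile at B3LYP-D3(BJ)/def2-SVP, in electronic energy, moves the barrier, counted from the reactant at its lowest located minimum, by 0.5 kcal/mol, which counts as about the same.

B: And the second solvent?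

A: Going from the gas phase to a conductor-like polarizable continuum model of toluene at B3LYP-D3(BJ)/def2-SVP, in electronic energy, moves the barrier, counted from the reactant at its lowest located minimum, by 0.1 kcal/mol, which counts as about the same. With the other model, going from the gas phase to the SMD (solvation model based on density) continuum model of toluene at B3LYP-D3(BJ)/def2-SVP, in electronic energy, moves the barrier, counted from the reactant at its lowest located minimum, by 0.4 kcal/mol, which counts as about the same.

B: Where does the step lead?

A: The step has a reaction energy of -14.2 kcal/mol in electronic energy between the minima at the two ends of the path at B3LYP-D3(BJ)/def2-SVP in the gas phase. It shows a reaction energy of -16.1 kcal/mol in electronic energy between the minima at the two ends of the path at ωB97M-V/def2-TZVP//B3LYP-D3(BJ)/def2-SVP in the gas phase.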